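`O=[S:4](c1ncco1)c1ncco1.C1CC1[C:9](=[O:1])[O:8][OH:3]`

Start with the sulfur, S4, in `O=[S:4](c1ncco1)c1ncco1`. It carries one oxygen and two identical rings, each joined to S4 through the carbon that lies between the ring's nitrogen and its oxygen. Each of those rings has five atoms. The partner is `[O:1]=[C:9]([O:8][OH:3])C1CC1`. A three-membered carbon ring sits on C9, and C9 also holds O1 as its carbonyl oxygen and O8 as its single-bonded oxygen. O8 is joined to O3, and O3 carries H3.

The step as drawn is `O=[S:4](c1ncco1)c1ncco1.C1CC1[C:9](=[O:1])[O:8][OH:3]>>O=[S:4](c1ncco1)(c1ncco1)=[O:3].C1CC1[C:9]([OH:1])=[O:8]`. Reading across the arrow, S4-O3 forms and O3-O8 breaks. H3 changes oxygens: O3-H3 breaks and H3-O1 forms. C9-O1 drops to a single bond, and O8-C9 rises to a double bond. As drawn, from left to right, this step is an oxidation of a sulfoxide to a sulfone by a peracid. The barrier is computed for the neutral sulfoxide and the neutral peracid in the gas phase, so it gives no rate, and this step alone does not show how a sulfoxide compares with its sulfide.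

How high is the climb to the saddle point? From where should it be counted: from the two molecules apart, or from the pair once they have settled against each other? How far does the number move with the method, and with a solvent model around the molecules?

The setting, unless another is named: electronic energy, ωB97M-V/def2-TZVP//B3LYP-D3(BJ)/def2-SVP, the gas phase, with a barrier measured from the separated molecules. The calculation puts the step behind a 26.4 kcal/mol barrier at ωB97M-V/def2-TZVP//B3LYP-D3(BJ)/def2-SVP in the gas phase, in electronic energy, above the separated molecules. The two partners can also meet in a complex, and that minimum is a second starting point. Counting from there, the step stands behind a 32.8 kcal/mol barrier at ωB97M-V/def2-TZVP//B3LYP-D3(BJ)/def2-SVP in the gas phase, in electronic energy, above the complex of the two partners.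

The geometries have a level of their own, and the gap between the two zeros can be read there too. Counted from the complex of the two partners the barrier in electronic energy at B3LYP-D3(BJ)/def2-SVP in the gas phase is 9.4 kcal/mol higher than counted from the separated molecules. Keep basis-set superposition in mind: with a double-zeta basis, partners that sit close use each other's basis functions, so the complex and the saddle point both come out a few kcal/mol too low relative to the separated molecules. Now hold the structures fixed and change only the method. Keeping the structures of the saddle point and of the minima on both sides as B3LYP-D3(BJ)/def2-SVP gave them, the barrier in electronic energy above the separated molecules in the gas phase is 13.4 kcal/mol at B3LYP-D3(BJ)/def2-SVP, 25.9 kcal/mol at ωB97X-D/6-311+G(d,p), 24.9 kcal/mol at ωB97X-D/def2-SVP, 26.1 kcal/mol at ωB97X-D/def2-TZVP and 26.4 kcal/mol at ωB97M-V/def2-TZVP.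

Three of these can also be put as shifts. Going from B3LYP-D3(BJ)/def2-SVP to ωB97X-D/def2-SVP//B3LYP-D3(BJ)/def2-SVP, in electronic energy in the gas phase, raises the barrier, counted from the separated molecules, by 11.5 kcal/mol. Likewise, going from B3LYP-D3(BJ)/def2-SVP to ωB97X-D/6-311+G(d,p)//B3LYP-D3(BJ)/def2-SVP, in electronic energy in the gas phase, raises the barrier, counted from the separated molecules, by 12.5 kcal/mol. Likewise again, going from B3LYP-D3(BJ)/def2-SVP to ωB97X-D/def2-TZVP//B3LYP-D3(BJ)/def2-SVP, in electronic energy in the gas phase, raises the barrier, counted from the separated molecules, by 12.7 kcal/mol.

Last come the solvent models, four of them. At B3LYP-D3(BJ)/def2-SVP, in electronic energy, a conductor-like polarizable continuum model of acetonitrile in place of the gas phase moves the barrier, counted from the separated molecules, by 0.4 kcal/mol: the two values count as about the same. Next, at B3LYP-D3(BJ)/def2-SVP, in electronic energy, the SMD (solvation model based on density) continuum model of acetonitrile in place of the gas phase raises the barrier, counted from the separated molecules, by 1.4 kcal/mol. For the other solvent, at B3LYP-D3(BJ)/def2-SVP, in electronic energy, a conductor-like polarizable continuum model of toluene in place of the gas phase moves the barrier, counted from the separated molecules, by 0.3 kcal/mol: the two values count as about the same. Next, at B3LYP-D3(BJ)/def2-SVP, in electronic energy, the SMD (solvation model based on density) continuum model of toluene in place of the gas phase raises the barrier, counted from the separated molecules, by 1.1 kcal/mol.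

Where does the step lead once both products stand on the far side of the saddle point?

The path shows a -54.1 kcal/mol reaction energy at B3LYP-D3(BJ)/def2-SVP in the gas phase, in electronic energy, between the minima at the two ends of the path. The step carries a -66.8 kcal/mol reaction energy at ωB97M-V/def2-TZVP//B3LYP-D3(BJ)/def2-SVP in the gas phase, in electronic energy, between the minima at the two ends of the path.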